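Which bonds must you make and break in `[CH3:7][OH:6].N#CC[N:5]=[CH2:8]>>[CH2:7]=[O:6].N#CC[NH:5][CH3:8]`? The step drawn here, read from left to right, is an uncatalysed transfer of two hydrogens from an alcohol to an imine. You break H7-C7 and O6-H6, and you form H7-C8 and H6-N5. What are the two molecules? The alcohol is methanol, `[CH3:7][OH:6]`, with C7 carrying three hydrogens, H7 among them, and O6 carrying H6. The imine, `[CH2:8]=[N:5]CC#N`, has a methylene end, C8, joined to N5 by a double bond, and N5 bears a methylene group that carries the cyano group. On the product side, C7-O6 rises to a double bond, which gives formaldehyde, `C=O`. C8-N5 drops to a single bond, which gives the amine `[CH3:8][NH:5]CC#N`, with a methyl group on N5. Every barrier is taken from the separated molecules; every barrier here is an electronic energy at B3LYP-D3(BJ)/def2-SVP; every structure stays as optimised in the gas phase; a solvent model changes the energy alone. This step's barrier is 19.1 kcal/mol in the gas phase and 20.3 kcal/mol in a conductor-like polarizable continuum model of acetonitrile: the change of medium shifts the barrier by +1.2 kcal/mol. With 167 steps of this class counted, the barrier shifts by a median of +1.3 kcal/mol, in eight of ten steps by +0.6 kcal/mol to +1.9 kcal/mol; this step belongs to those counted and lies within that span. When a further step of the class is taken up, add 1.3 kcal/mol to its barrier in the gas phase to estimate the one in the conductor-like model of acetonitrile, in most cases within 0.7 kcal/mol (so far does the span reach from its median); the margin takes up the spread of the shift: how near a continuum model comes to a real solvent is another matter; at 0.7 kcal/mol the margin is over half of the median's 1.3 kcal/mol: the rule says which way the barrier shifts rather than how far. For the step at hand, 19.1 kcal/mol plus 1.3 kcal/mol gives 20.4 kcal/mol; in the conductor-like model of acetonitrile the calculation finds 20.3 kcal/mol; the gap, 0.1 kcal/mol, lies inside the margin; without the 1.3 kcal/mol of the rule the gap is 1.2 kcal/mol.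

How often such an estimate holds was counted on some computed cases of the class; for further cases it may hold less often.

B3LYP-D3(BJ)/def2-SVP puts this step's gas-phase barrier too low: on the same geometries ωB97M-V/def2-TZVP gives 30.2 kcal/mol.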